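`CCC/[C:4](C)=[S+:8]/[O-:2].C[C:1]#[C:5]C(F)(F)F`

When the group on C5 of an alkyne is exchanged in one and the same ring closure, what happens to the barrier, and which other quantity changes along with it?

All four members start from the same partner, `CCC/[C:4](C)=[S+:8]/[O-:2]`. In it, C4 carries a propyl group and a methyl group and is double-bonded to a positively charged sulfur, S8, which bears a negatively charged oxygen, O2. The second partner is an alkyne in every case, with a methyl group on C1 and the varied group on C5. The labelled step of the trifluoromethyl member stands for all of them: `CCC/[C:4](C)=[S+:8]/[O-:2].C[C:1]#[C:5]C(F)(F)F>>CCC[C@:4]1(C)[S:8][O:2][C:1](C)=[C:5]1C(F)(F)F`. Two bonds form, C4-C5 and O2-C1. Both are absent from the partners and present in the product. C4-S8 drops to a single bond, and the triple bond C5-C1 is drawn as a double bond in the product. At the transition state the reacting atoms form a ring of five atoms. The product `CCC[C@:4]1(C)[S:8][O:2][C:1](C)=[C:5]1C(F)(F)F` holds C4, S8, O2, C1 and C5 in one ring, and C4 ends up with four single bonds: to the propyl group, the methyl group, S8 and C5.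

What differs, and where does it sit? The alkyne is `C[C:1]#[C:5]C(F)(F)F` in the trifluoromethyl member, `C[C:1]#[C:5]CC` in the ethyl member, `C[C:1]#[C:5]C(F)F` in the difluoromethyl member and `C[C:1]#[C:5]c1ncco1` in the oxazol-2-yl member. The varied group is attached directly to C5, an atom of the new bond C4-C5, and it is one atom removed from C1. The ring size and the atoms that take up the new bonds are the same throughout. The members can be grouped by the group alone. The trifluoromethyl, difluoromethyl and ethyl groups are attached through a saturated carbon, which bears three, two and zero fluorine atoms respectively. The oxazol-2-yl group is attached through a carbon of a five-membered ring, and that carbon lies between the ring nitrogen and the ring oxygen.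

How high is the climb to the transition state for each group? Energies are given in electronic energy at ωB97M-V/def2-TZVP//B3LYP-D3(BJ)/def2-SVP in the gas phase, unless something else is named, and a barrier is counted from the complex of the two partners. One pair sets three fluorine atoms on the attached carbon against none: the barrier in electronic energy above the complex of the two partners at ωB97M-V/def2-TZVP//B3LYP-D3(BJ)/def2-SVP in the gas phase for the trifluoromethyl member, 27.1 kcal/mol, is lower than that for the ethyl member, 30.6 kcal/mol. The two remaining groups stand side by side as well: the barrier in electronic energy above the complex of the two partners at ωB97M-V/def2-TZVP//B3LYP-D3(BJ)/def2-SVP in the gas phase for the difluoromethyl member, 28.2 kcal/mol, and that for the oxazol-2-yl member, 28.1 kcal/mol, are about the same. Across the four members the calculation finds a range of 3.5 kcal/mol between the lowest and the highest value of the barrier in electronic energy above the complex of the two partners at ωB97M-V/def2-TZVP//B3LYP-D3(BJ)/def2-SVP in the gas phase in the series.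

How far have the new bonds come at these saddle points? Bond orders are Wiberg bond orders in the IAO basis, at B3LYP-D3(BJ)/def2-SVP. In the calculation, the transition state is early in all four members. The two forming bonds have made 29% of their change in bond order on average at the transition state of the trifluoromethyl member, and the two forming bonds have made 31% of their change in bond order on average at the transition state of the ethyl member. The two forming bonds have made 30% of their change in bond order on average at the transition state of the difluoromethyl member, and the two forming bonds have made 30% of their change in bond order on average at the transition state of the oxazol-2-yl member.

What do the distances look like, one bond at a time? The carbon that carries the varied group is joined to C4 by the new bond C4-C5: in rising order of the length of C4-C5 at the transition state: the ethyl member, 2.24 Å; the difluoromethyl member, 2.30 Å, and the trifluoromethyl member, 2.32 Å, about the same; the oxazol-2-yl member, 2.37 Å. The carbon that carries the methyl group in every member is joined to oxygen by the new bond O2-C1: in rising order of the length of O2-C1 at the transition state: the oxazol-2-yl member, 2.00 Å; the trifluoromethyl member, 2.09 Å, and the difluoromethyl member, 2.11 Å, about the same; the ethyl member, 2.17 Å.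

How evenly do the two new bonds develop? The optimised structures have a synchronicity of 0.98 at the transition state of the trifluoromethyl member and a synchronicity of 0.88 at the transition state of the ethyl member. Beside these stand a synchronicity of 0.95 at the transition state of the difluoromethyl member and a synchronicity of 0.90 at the transition state of the oxazol-2-yl member.

The remaining quantity concerns the two ends of the path, the partners in their complex and the ring product. In rising order of the reaction energy in electronic energy between the minima at the two ends of the path at ωB97M-V/def2-TZVP//B3LYP-D3(BJ)/def2-SVP in the gas phase: the oxazol-2-yl member, -45.7 kcal/mol, and the trifluoromethyl member, -44.9 kcal/mol, about the same; the difluoromethyl member, -43.5 kcal/mol; the ethyl member, -38.1 kcal/mol.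

Does the reaction energy go along with the barrier here?

Among the four members, in every pair that differs in both, the lower barrier in electronic energy above the complex of the two partners at ωB97M-V/def2-TZVP//B3LYP-D3(BJ)/def2-SVP in the gas phase goes with the lower reaction energy between the minima at the two ends of the path.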